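`CO[C@H:7]1[C:1](=O)[CH:6]=[C:5]1c1cc(F)cc(F)c1>>CO/[CH:7]=[C:5](/c1cc(F)cc(F)c1)[CH:6]=[C:1]=O`

`CO[C@@H:7]1[C:1](=O)[CH:6]=[C:5]1O[Si](C)(C)C>>CO/[CH:7]=[C:5](/O[Si](C)(C)C)[CH:6]=[C:1]=O`

The two reactions shown share their class: either one, taken from left to right as drawn, is an electrocyclic ring opening of a cyclobutenone to a vinylketene.

One change between the two structures: the group on C5. In the 3,5-difluorophenyl member that group is a 3,5-difluorophenyl ring, attached through one of its ring carbons; in the trimethylsiloxy member it is a trimethylsiloxy group, attached through its oxygen. Left-hand side of each reaction: a cyclobutenone, a four-membered carbocycle with a ketone carbonyl and one ring double bond, plus a methoxy group on its saturated ring carbon. Now the labels. The ring runs C1, C6, C5, C7 and closes back to C1; C1 is the carbonyl carbon, C6 and C5 share the ring double bond, and C7 carries the methoxy group and one hydrogen. Right-hand side of each reaction: the four-membered ring is gone, and C7, C5, C6 and C1 form an open chain that ends in the ketene oxygen on C1. The bond changes are the same for both members. C1-C7 breaks. C1-C6 rises to a double bond, C5-C7 rises to a double bond, and C6-C5 drops to a single bond. Note for later: on each side the changed group sits directly on C5, an atom whose bonds change. C5 belongs to both C5-C7 and C6-C5. C5 is also next to C7, one end of the bond that breaks.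

A difference of 1.0 kcal/mol or less is too close to call; above that, the lower reaction energy is the more negative or less positive one; a reaction energy is, for both members, the difference between the reactant and the product, each at its lowest located minimum, left-hand side subtracted from right-hand side; neither kind of energy has structures of its own: structures and harmonic frequencies are those of B3LYP-D3(BJ)/def2-SVP; only the kind of energy changes; level and medium stay B3LYP-D3(BJ)/def2-SVP and the gas phase; each free energy is that of ideal gases at 1 atm and 298.15 K. The 3,5-difluorophenyl member's reaction energy in electronic energy amounts to -4.9 kcal/mol, the trimethylsiloxy member's to 3.7 kcal/mol; the 3,5-difluorophenyl member's reaction energy is the lower of the two, by 8.6 kcal/mol. The 3,5-difluorophenyl member has a reaction energy of -7.1 kcal/mol in free energy, the trimethylsiloxy member one of 0.6 kcal/mol: a difference of 7.7 kcal/mol, and the 3,5-difluorophenyl member lies lower. Subtracting the 3,5-difluorophenyl member's reaction energy from the trimethylsiloxy member's gives the energy of a formal exchange: the trimethylsiloxy member's reaction forwards, the 3,5-difluorophenyl member's backwards. Between electronic energy and free energy the shifts in reaction energy are -2.2 kcal/mol for the 3,5-difluorophenyl member, -3.1 kcal/mol for the trimethylsiloxy member; that takes the difference from +8.6 kcal/mol to +7.7 kcal/mol: a change of 0.9 kcal/mol. For this class the count runs over 275 pairs, which draw on 256 reactions: one reaction energy shifts by 2.0 kcal/mol and a pair's difference by 0.5 kcal/mol (median sizes); in eight pairs out of ten the difference changes by 1.0 kcal/mol at most; of 198 pairs with a lower member in electronic energy, that member is still the lower in free energy in 188, the other one in none, and the call is too close in 10; this pair is part of that count. For a pair of the class that was not counted, the difference in electronic energy is kept as the estimate in free energy, with 1.0 kcal/mol either way covering eight cases out of ten; the lower member stays the lower in 188 of 198 pairs that can be ranked; for a single reaction energy the median shift is 2.0 kcal/mol, two times the difference's 0.5 kcal/mol or more; the 1.0 kcal/mol reflects how the differences scatter, not how accurate the harmonic treatment is. The rule, applied to this pair, misses by 0.9 kcal/mol, within the 1.0 kcal/mol allowed; the ranking is the same both times: the 3,5-difluorophenyl member lies lower in electronic energy and in free energy.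

How often such an estimate holds was counted on some computed cases of the class; for further cases it may hold less often.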